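`[cH:3]1[cH:5][n:6][n:4][cH:11][n:1]1.COB(OC)/[CH:9]=[CH:10]/C>>COB(OC)[C@@H:9]1[C@H:11]2[N:4]=[N:6][C@H:5]([CH:3]=[N:1]2)[C@H:10]1C`

`[cH:3]1[cH:5][n:6][n:4][cH:11][n:1]1.C/[CH:10]=[CH:9]/Sc1ccccc1>>C[C@H:10]1[C@@H:5]2[CH:3]=[N:1][C@@H:11]([N:4]=[N:6]2)[C@@H:9]1Sc1ccccc1`

Read from left to right, both reactions drawn here are of one class: each is a Diels-Alder reaction of an azine with an alkene or allene.

One change separates the two structures: the group on C9. The dimethoxyboryl member has boron bonded straight to C9, with two methoxy groups on that boron; the phenylthio member has sulfur bonded straight to C9, with a phenyl ring on that sulfur. C9 gains a bond in the reaction, so the changed group sits directly on a reacting atom.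

The azine partner is the same in both: a triazine, a six-membered ring running C3, C5, N6, N4, C11, N1, with three carbons and three nitrogens. The alkene partner is an open chain with its double bond at C10-C9 and a methyl group on C10, drawn trans to the group on C9.

Two bonds form, C5-C10 and C11-C9, joining the two alkene carbons to ring atoms that stand opposite each other. No bond breaks outright in the drawing. N6-N4 rises to a double bond, and so does C3-N1. C10-C9 drops to a single bond, and C5-N6, N4-C11, C3-C5 and C11-N1 each drop to a single bond.

Each product is a bicycle with C5 and C11 as bridgeheads, linked by three two-atom bridges: C10-C9, N6-N4 and C3-N1. The group on C9 stands next to bridgehead C11, the methyl on C10 next to bridgehead C5, and all three ring nitrogens stay in the product.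

A gap is called only where it is larger than 1.0 kcal/mol; the energies in both media rest on the geometries optimised in the gas phase; the two barriers have the same kind of zero: the separated molecules; the numbers compared are electronic energies at B3LYP-D3(BJ)/def2-SVP.

In the gas phase the calculation gives 13.3 kcal/mol for the dimethoxyboryl member and 17.2 kcal/mol for the phenylthio member: the dimethoxyboryl member has the lower barrier, by 3.9 kcal/mol.

In a conductor-like polarizable continuum model of acetonitrile one finds a barrier of 14.2 kcal/mol for the dimethoxyboryl member and of 18.1 kcal/mol for the phenylthio member; the dimethoxyboryl member's is the lower by 3.9 kcal/mol.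

The barriers move by +0.9 kcal/mol for the dimethoxyboryl member and by +0.9 kcal/mol for the phenylthio member between the gas phase and the conductor-like model of acetonitrile; the gap, the phenylthio member's barrier less the dimethoxyboryl member's, stays at +3.9 kcal/mol: unchanged to the tenth.

With 406 pairs of 314 reactions of this class counted, the sizes of the moves have these medians: 1.1 kcal/mol for a barrier, 0.7 kcal/mol for a gap; for eight of ten gaps the move is 1.4 kcal/mol or less; the order that is called in the gas phase, in 254 pairs, stands in the conductor-like model of acetonitrile in 192, is turned round in 5 and is too close to call in 57; this pair is among those counted.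

Turning to a further pair of the class, the gap in the conductor-like model of acetonitrile is estimated as the gap in the gas phase, plus or minus 1.4 kcal/mol in eight cases of ten; against a gap's 0.7 kcal/mol, a barrier's own median move is 1.1 kcal/mol: more, but not twice as much; none of these numbers says how accurate the continuum model is.

For this pair the gap's move is 0.0 kcal/mol: within the 1.4 kcal/mol that covers eight cases of ten; the order of the two holds, with the dimethoxyboryl member the lower in the gas phase as in the conductor-like model of acetonitrile.

How often such an estimate holds was counted on some computed cases of the class; for further cases it may hold less often.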